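`COC(=O)[N-:3]/[N+:5](C)=[N:2]/C.C[CH:6]=[CH2:1]`

I start with the ring of five atoms in which the bonds change, running N3, N5, N2, C1, C6, and I write the step down: `COC(=O)[N-:3]/[N+:5](C)=[N:2]/C.C[CH:6]=[CH2:1]>>COC(=O)[N:3]1[N:5](C)[N:2](C)[CH2:1][C@@H:6]1C`. The step drawn here, read from left to right, is a 1,3-dipolar cycloaddition of an azimine to an alkene. Now I read the structures. N3 carries the ester group. N5 and N2 each carry a methyl group. On the alkene, C1 is the methylene end and C6 bears the methyl group. Two bonds form, N2-C1 and N3-C6. N2-N5 drops to a single bond. C1-C6 drops to a single bond. The transition state is endo, with methyl as the reference group.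

So there is one saddle point. How high is it? Which number do I call the barrier? How far does that number move when I change the kind of energy?

I fix the convention now: barriers are counted from the separated molecules; unless something else is named they are given in electronic energy, in the gas phase, at ωB97M-V/def2-TZVP//B3LYP-D3(BJ)/def2-SVP. For this saddle point, the calculation gives a barrier of 11.9 kcal/mol in electronic energy above the separated molecules at ωB97M-V/def2-TZVP//B3LYP-D3(BJ)/def2-SVP in the gas phase.

I take zero-point energy next and write down a barrier of 13.6 kcal/mol in electronic energy with zero-point energy above the separated molecules at ωB97M-V/def2-TZVP//B3LYP-D3(BJ)/def2-SVP in the gas phase. Enthalpy comes after that, and I note a barrier of 12.7 kcal/mol in enthalpy above the separated molecules at ωB97M-V/def2-TZVP//B3LYP-D3(BJ)/def2-SVP in the gas phase. Going from electronic energy to enthalpy at B3LYP-D3(BJ)/def2-SVP in the gas phase moves the barrier, counted from the separated molecules, by 0.8 kcal/mol, which counts as about the same.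

Now free energy, where I get a barrier of 26.9 kcal/mol in free energy (harmonic, 1 atm) above the separated molecules at ωB97M-V/def2-TZVP//B3LYP-D3(BJ)/def2-SVP in the gas phase. Going from electronic energy to free energy (harmonic, 1 atm) at B3LYP-D3(BJ)/def2-SVP in the gas phase raises the barrier, counted from the separated molecules, by 15.0 kcal/mol.

Then the low modes. The treatment after Grimme gives each vibration an entropy between that of a harmonic oscillator and that of a free rotor, closer to the rotor the softer the vibration, and it leaves zero-point energy and enthalpy harmonic. With it, I have a barrier of 26.9 kcal/mol in free energy (low modes after Grimme, 1 atm) above the separated molecules at ωB97M-V/def2-TZVP//B3LYP-D3(BJ)/def2-SVP in the gas phase.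

The standard state is the last thing I change. That step brings me to a barrier of 25.0 kcal/mol in free energy (harmonic, 1 M) above the separated molecules at ωB97M-V/def2-TZVP//B3LYP-D3(BJ)/def2-SVP in the gas phase. With the low modes treated as well, I arrive at a barrier of 25.0 kcal/mol in free energy (low modes after Grimme, 1 M) above the separated molecules at ωB97M-V/def2-TZVP//B3LYP-D3(BJ)/def2-SVP in the gas phase.

Where does the step lead? It closes the ring in `COC(=O)N1[C@@H](C)CN(C)N1C`. I note a reaction energy in electronic energy between the minima at the two ends of the path at B3LYP-D3(BJ)/def2-SVP in the gas phase that comes to -32.6 kcal/mol. I record a reaction energy in electronic energy between the minima at the two ends of the path at ωB97M-V/def2-TZVP//B3LYP-D3(BJ)/def2-SVP in the gas phase that comes to -37.3 kcal/mol.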